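In `FC(F)(F)c1ccc([C:1](=[O:6])[N-:8][N+:3]#[C:9]c2ccccc2)cc1>>FC(F)(F)c1ccc(-[c:1]2[o:6][c:9](-c3ccccc3)[n:3][n:8]2)cc1`, the bond to be made is C9-O6, while C1-O6, N8-C1 and C9-N3 stay in place and change their order as drawn. As drawn, from left to right, this step is a ring closure of an N-acyl nitrile imine to a 1,3,4-oxadiazole. No bond breaks in the drawing.

The reactant is a neutral molecule drawn with two formal charges, a negative one on N8 and a positive one on N3. N8 is bonded to the carbonyl carbon C1 and to N3, and N3 carries a triple bond to C9. O6 is the carbonyl oxygen on C1. Beyond these atoms, C9 bears a phenyl ring, and C1 bears a benzene ring with a trifluoromethyl group in the para position. C9 and O6 are the two ends of an open chain of five atoms: O6, C1, N8, N3, C9.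

C1-O6 drops to a single bond. N8-C1 rises to a double bond. C9-N3, a triple bond in the reactant, is a double bond in the product. The product carries no formal charge on any atom. Its five-membered ring holds O6 as the one oxygen, N8 and N3 as two adjacent nitrogens, and C1 and C9 as the two carbons, with O6 between those carbons.

All barriers rest on electronic energies from B3LYP-D3(BJ)/def2-SVP; a solvent model enters by single points alone, on the geometries optimised in the gas phase; as its zero a barrier has the reactant at its lowest located minimum. This step's barrier stands at 6.7 kcal/mol in the gas phase and at 7.6 kcal/mol in a conductor-like polarizable continuum model of toluene; that makes a shift of +0.9 kcal/mol. Taking the 134 counted steps of the class together, the same change of medium shifts the barrier by +0.8 kcal/mol in the median, and by +0.3 kcal/mol to +1.0 kcal/mol in eight of ten; this step is one of the counted; it lies within that span. Should a further step of the class come up, the barrier in the conductor-like model of toluene is estimated as the one in the gas phase plus 0.8 kcal/mol; the margin that goes with the estimate is 0.5 kcal/mol, the span's greatest distance from the median; such a margin leaves the continuum model's own error aside; more than half of the median shift is margin here (0.5 kcal/mol of 0.8 kcal/mol): the direction carries to a further step, the size much less so. Taking this step as the case, 6.7 kcal/mol plus 0.8 kcal/mol is 7.5 kcal/mol, beside 7.6 kcal/mol computed in the conductor-like model of toluene; the gap, 0.1 kcal/mol, lies inside the margin; the barrier in the gas phase, left as it is, lies 0.9 kcal/mol from the value computed in the conductor-like model of toluene.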